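`O=[C:1]1[O:4][CH2:6][C@H:7]1c1ccccn1>>O=[C:1]=[O:4].c1ccc([CH:7]=[CH2:6])nc1`

`O=[C:1]1[O:4][CH2:6][C@H:7]1OC(F)(F)F>>O=[C:1]=[O:4].FC(F)(F)O[CH:7]=[CH2:6]`

Taken from left to right as drawn, the one reaction is a loss of carbon dioxide from a beta-lactone ([2+2] cycloreversion to an alkene) and so is the other.

Same core in both: each left-hand side is one molecule with a four-membered ring that holds a carbonyl group and a ring oxygen. Round the ring: carbonyl carbon C1, ring oxygen O4, methylene carbon C6, then C7, which is bonded to C1. Each right-hand side has two molecules: carbon dioxide, made up of C1, O4 and the carbonyl oxygen, and an alkene, with C7 and C6 as its double-bonded carbons. Gone on the right: C7-C1 and C6-O4 are lost, and the ring with them. New on the right: O4-C1 rises to a double bond, and C7-C6 rises to a double bond. The one change between the reactions is the group on C7. In the 2-pyridyl member it is a pyridine ring, attached through the ring carbon next to the nitrogen. In the trifluoromethoxy member it is an oxygen carrying a carbon with three fluorines, attached through that oxygen. On both sides of each reaction the group sits on C7 itself, directly on an atom whose bonds change. On the right-hand side C7 is the alkene carbon bearing the group, and C6 is the methylene end.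

The four numbers rest on the structures optimised in the gas phase; one definition serves both members: right-hand side less left-hand side, taken between the separate, relaxed molecules of the two sides; the reaction energies compared are electronic ones, from the single level B3LYP-D3(BJ)/def2-SVP; which member has the lower, that is the more negative, reaction energy is said only for differences above 1.0 kcal/mol.

The 2-pyridyl member has a reaction energy of -13.0 kcal/mol in the gas phase, the trifluoromethoxy member one of -16.7 kcal/mol: the trifluoromethoxy member is lower in reaction energy by 3.7 kcal/mol.

In a conductor-like polarizable continuum model of toluene the 2-pyridyl member shows a reaction energy of -12.1 kcal/mol, the trifluoromethoxy member one of -15.0 kcal/mol; the trifluoromethoxy member's reaction energy is the lower of the two, by 2.9 kcal/mol.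

The difference, the trifluoromethoxy member's reaction energy less the 2-pyridyl member's, is what a formal exchange would cost or give: the trifluoromethoxy member's reaction forwards together with the 2-pyridyl member's backwards.

As the medium changes, the 2-pyridyl member's reaction energy shifts by +0.9 kcal/mol, the trifluoromethoxy member's by +1.7 kcal/mol; the difference was -3.7 kcal/mol and becomes -2.9 kcal/mol: a change of 0.8 kcal/mol.

For this class the count runs over 196 pairs, which draw on 106 reactions: this change of medium shifts a reaction energy by 1.4 kcal/mol and the difference within a pair by 0.3 kcal/mol, median sizes; in eight pairs out of ten the difference changes by at most 0.5 kcal/mol; a lower member is named in the gas phase in 140 pairs; in the conductor-like model of toluene that member stays lower in 133, gives way in none, and the call is too close in 7; that count includes this pair.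

For a pair of the class that was not counted, the difference in the conductor-like model of toluene can be put equal to the one in the gas phase, a rule that is off by 0.5 kcal/mol or less eight times out of ten; in 133 of the 140 ranked pairs the lower member stays the same; single reaction energies are shifted at least twice as much, 1.4 kcal/mol against 0.3 kcal/mol in the median; agreement between the two settings is counted; the accuracy of the continuum model is a separate matter.

This pair's own difference changes by 0.8 kcal/mol between the two settings, outside the rule's 0.5 kcal/mol; the ranking is the same both times: the trifluoromethoxy member lies lower in the gas phase and in the conductor-like model of toluene.

How often such an estimate holds was counted on some computed cases of the class; for further cases it may hold less often.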